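Read the drawing and nothing else: `c1coc(-[c:4]2[c:6]([O:11][CH2:2][CH:1]=[CH2:12])[cH:13][cH:7][cH:3][cH:9]2)c1>>c1coc([C@:4]2([CH2:12][CH:1]=[CH2:2])[C:6](=[O:11])[CH:13]=[CH:7][CH:3]=[CH:9]2)c1`. On the left, C4 is a carbon of the benzene ring and bears the furan ring. Its neighbour C6 bears O11, and O11 carries the allyl chain C2, C1, C12. On the right, C4 bears the furan ring and the allyl chain, and C6 is a ketone carbon. The carbon that receives the chain is therefore the one with the furan ring on it, and the chain arrives through its other end, C12. What the drawing demands is plain: C4-C12 forms and O11-C2 breaks. C6-O11 rises to a double bond, C2-C1 rises to a double bond, and C1-C12 drops to a single bond.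

As drawn, from left to right, this step is a Claisen-type [3,3]-sigmatropic rearrangement of an allyl vinyl or allyl aryl ether, sulfide or amine.

A drawing gives no energy, and a sceptic asks what stands behind any energy. The saddle point and the minima on both sides were optimised at B3LYP-D3(BJ)/def2-SVP in gas phase, and each further level is a single point on those structures. At the saddle point, six of the labelled atoms form a ring in a chair shape, and a bond that changes lies outside that ring.

Several questions stay open. How high is the barrier at the level of the geometry? What do two other levels give for it? How far does each of them stand from the level of the geometry?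

Energies are given in electronic energy at B3LYP-D3(BJ)/def2-SVP in the gas phase and a barrier is counted from the reactant at its lowest located minimum, unless something else is named. The calculation gives a barrier of 32.6 kcal/mol in electronic energy above the reactant at its lowest located minimum at B3LYP-D3(BJ)/def2-SVP in the gas phase. With a second level, the answer is a barrier of 36.7 kcal/mol in electronic energy above the reactant at its lowest located minimum at PBE0-D3(BJ)/def2-SVP//B3LYP-D3(BJ)/def2-SVP in the gas phase. A third level brings a barrier of 37.1 kcal/mol in electronic energy above the reactant at its lowest located minimum at ωB97X-D/6-311+G(d,p)//B3LYP-D3(BJ)/def2-SVP in the gas phase.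

A barrier leaves the two ends of the path unaccounted for. What separates the reactant from the product? The calculation finds a 17.3 kcal/mol reaction energy in electronic energy between the reactant and the product, each at its lowest located minimum at B3LYP-D3(BJ)/def2-SVP in the gas phase. Beside it stands a 17.3 kcal/mol reaction energy in electronic energy between the reactant and the product, each at its lowest located minimum at PBE0-D3(BJ)/def2-SVP//B3LYP-D3(BJ)/def2-SVP in the gas phase. Next comes an 11.9 kcal/mol reaction energy in electronic energy between the reactant and the product, each at its lowest located minimum at ωB97X-D/6-311+G(d,p)//B3LYP-D3(BJ)/def2-SVP in the gas phase.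

One question is left: how far does each barrier stand from the one at the level of the geometry? Going from B3LYP-D3(BJ)/def2-SVP to PBE0-D3(BJ)/def2-SVP//B3LYP-D3(BJ)/def2-SVP, in electronic energy in the gas phase, raises the barrier, counted from the reactant at its lowest located minimum, by 4.1 kcal/mol. Likewise, going from B3LYP-D3(BJ)/def2-SVP to ωB97X-D/6-311+G(d,p)//B3LYP-D3(BJ)/def2-SVP, in electronic energy in the gas phase, raises the barrier, counted from the reactant at its lowest located minimum, by 4.5 kcal/mol.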